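Look at what sits on the reacting atoms in this reaction: `CCC[C@@H:2](C)/[CH:6]=[CH:7]\[CH:8]=[CH2:4]>>CCC/[C:2](C)=[CH:6]\[CH:7]=[CH:8]/[CH3:4]`. The step drawn here, read from left to right, is a [1,5]-sigmatropic hydrogen shift. Start at C2. What does it carry? Four different things: the hydrogen H2, a methyl group, a propyl group and the alkene carbon C6. C2 is therefore a stereocentre as drawn. Next to it stands the diene. C6 and C7 share a double bond, C7 and C8 a single bond, and C8 and C4 a second double bond. Each of C6, C7 and C8 bears one hydrogen and no other substituent on the chain, and C4 is the methylene end, with two hydrogens. Across the double bond between C6 and C7, you find C2 and C8 drawn on the same side. The whole molecule is a hydrocarbon, with no heteroatom anywhere.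

Which bonds change? H2-C2 breaks and H2-C4 forms. How are those two ends related? C2 and C4 close a stretch of five carbons, C2, C6, C7, C8 and C4, and H2 passes from one end of that stretch to the other. Along the stretch, C2-C6 rises to a double bond, C6-C7 drops to a single bond, C7-C8 rises to a double bond, and C8-C4 drops to a single bond.

And what is new in the product? C4 is now a methyl end bearing the former H2, while C2 bears no hydrogen and no stereocentre remains. Across the new C2-C6 double bond, the propyl group stands on the same side as C7, and across the new C7-C8 double bond, C6 and C4 stand on the same side.

On geometries from B3LYP-D3(BJ)/def2-SVP throughout: electronic energies in the gas phase, with barriers from the reactant at its lowest located minimum. At M06-2X/def2-TZVP this step's barrier is 40.1 kcal/mol, at ωB97M-V/def2-TZVP 40.6 kcal/mol: a move by +0.5 kcal/mol. Eight of ten of the 502 steps of its class computed alike show a move between -0.4 kcal/mol and +1.0 kcal/mol, with a median of +0.2 kcal/mol: this step lies inside that span. The class's median move, +0.2 kcal/mol, is small: what counts on a next step of this class computed alike is the allowance: the barrier at M06-2X/def2-TZVP with the median added came within 0.8 kcal/mol of the barrier at ωB97M-V/def2-TZVP in eight of ten or more of these steps. For this step too the sum came within the allowance: 40.3 kcal/mol, 0.3 kcal/mol from its barrier at ωB97M-V/def2-TZVP.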